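A: The forecaster had the drawn structures and the list of bonds that change, and it had none of the calculated numbers. The step as drawn is `CCS[C@@](C)([N@@H+:3](CCCS(=O)(=O)O)C[C@@H]1CCCc2cc(S(=O)(=O)c3cccc(F)c3)ccc21)[O-:10].c1cc[nH:7][c:5](=[O:4])c1>>C1c2c([C@@H](CC1)C[N:3]([C@](SCC)([OH:10])C)CCCS(=O)(O)=O)ccc(c2)S(=O)(c1cc(ccc1)F)=O.c1[n:7][c:5](ccc1)[OH:4]`.

B: What can be read off those structures?

A: The change drawn is a proton relay through 2-pyridone which converts a zwitterionic tetrahedral adduct into the neutral form. On the substrate, one carbon bears a methyl group, a sulfur with an ethyl group, O10 with a negative charge and N3 with a positive charge. N3 carries H3. In the pyridone, N7 carries H7 and C5 carries O4. O10-H7 and H3-O4 form; N3-H3 and N7-H7 break.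

B: What did the forecaster make of the barrier?

A: The forecaster argued that separated charges on adjacent positions would be badly stabilised in the gas phase. It reasoned that O10 would be a very strong base and that protonated N3 would be a strong acid. It judged that the barrier would come mainly from bringing the partners into line around the tetrahedral carbon.

B: And the two forming bonds?

A: The forecaster reasoned that the alkoxide at O10 would be the strongest driving partner. It expected H7 to be largely transferred to O10. The forecaster reasoned that O4 would gain basicity once the pyridone loses H7. It expected H3 to lag, with H3-O4 the long one of the two forming bonds.

B: Then to the numbers. What are they built on?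

A: For the energies, barriers start from the path's first minimum, in gas-phase free energy (low modes after Grimme, 298 K, 1 atm); in that minimum the molecules form one complex. The source of both geometries and energies is a neural network potential named OrbMol v2.

B: How do the two sides compare?

A: The calculation finds a -0.5 kcal/mol reaction energy, between the path's two minima, with the products together as one complex.

B: How high is the climb?

A: The step carries a 4.3 kcal/mol barrier. The blind guess of 3.0 kcal/mol for the barrier proved 1.3 kcal/mol too low. The start is one located arrangement of the partners, in one conformer, which need not be the lowest.

B: What do the bonds that break look like?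

A: One word on the measure: Wiberg bond orders stem from GFN2-xTB. On the substrate, the optimised structures have N3-H3 measuring 1.04 Å at the reactant end against N3-H3 measuring 1.15 Å at the saddle point. Beside that stands an N3-H3 bond order of 0.59. On the pyridone, the figures are N7-H7 measuring 1.04 Å at the reactant end of the path against N7-H7 measuring 1.44 Å at the transition state. With it goes an N7-H7 bond order of 0.26. N3-H3 in the transition structure, 1.15 Å, is shorter than N7-H7, 1.44 Å.

B: And the carbon-oxygen bond of the pyridone?

A: The computed structure has an O4-C5 bond order of 1.31 at the transition state.

B: Now the forming bonds. Take the one on the substrate's oxygen.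

A: In the product, the calculation returns O10-H7 measuring 1.00 Å at the product end. Next comes an O10-H7 bond order of 0.60 at the saddle, with O10-H7 measuring 1.09 Å in the transition structure. The forecast of 1.17 Å for O10-H7 turned out 0.08 Å too long.

B: And the one on the pyridone's oxygen?

A: The product here shows H3-O4 of length 0.99 Å at the product end of the path. Then comes an H3-O4 bond order of 0.28 in the transition structure, with H3-O4 at 1.38 Å at the transition state. The forecast of 1.40 Å for H3-O4 turned out 0.02 Å too long. The potential approximates ωB97M-V/def2-TZVPD. The energy of the saddle point was lowered by three tenths of a kcal/mol, to match DFT on related steps. The drawing leaves out a hydrogen bond from a hydroxyl hydrogen of the substrate to O10, present at all three points.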